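Which bonds have to change in `C[C:8]#[N+:2][CH2-:3].C/[CH:6]=[CH:9]/C1CCC1>>C[C:8]1=[N:2][CH2:3][C@@H:6](C)[C@@H:9]1C1CCC1`, and what barrier does the step have in two kinds of calculation?

The step drawn here, read from left to right, is a 1,3-dipolar cycloaddition of a nitrile ylide to an alkene.

Two bonds form, C8-C9 and C3-C6, and C9-C6 drops to a single bond; no atom loses a neighbour. The ylide `[CH2-:3][N+:2]#[C:8]C` offers three reacting atoms in a row: C8 carries a methyl group and a triple bond to N2, N2 carries the formal positive charge, and C3 is a methylene end with the formal negative charge. The alkene `C/[CH:6]=[CH:9]/C1CCC1` has a trans double bond between C6 and C9: C6 bears a methyl group and a hydrogen, C9 a cyclobutyl group and a hydrogen. The product `C[C:8]1=[N:2][CH2:3][C@@H:6](C)[C@@H:9]1C1CCC1` bears no formal charge: its new five-membered ring holds C8, N2, C3, C6 and C9, with a double bond between C8 and N2, and C6 and C9 are now stereocentres.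

Counted from the separated molecules: electronic energies, gas phase, geometries from B3LYP-D3(BJ)/def2-SVP throughout. -0.3 kcal/mol: by so much this step's barrier moves from M06-2X/def2-TZVP, 8.7 kcal/mol, to ωB97M-V/def2-TZVP, 8.4 kcal/mol. The moves of 250 steps computed alike in its class have the median -0.2 kcal/mol; between -0.5 kcal/mol and +0.1 kcal/mol fall eight of ten moves: this step lies inside that span. At -0.2 kcal/mol the class's median move adds little, so the allowance matters most; on a next step computed alike the M06-2X/def2-TZVP barrier and the class's median together estimate the barrier that ωB97M-V/def2-TZVP would give, allowance 0.3 kcal/mol: it held in eight of ten or more of these steps. 0.3 kcal/mol is this step's miss with nothing added, 0.1 kcal/mol its miss with the median added (8.7 kcal/mol gives 8.5 kcal/mol, against 8.4 kcal/mol at ωB97M-V/def2-TZVP); the second is within the allowance. This step is one of the 250 steps counted.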